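In which ring of atoms do the bonds change? The reaction as drawn is `Clc1ccc(/[CH:9]=[S+:8]/[O-:4])cc1.CC[C:6]#[CH:3]>>CC[C:6]1=[CH:3][C@@H:9](c2ccc(Cl)cc2)[S:8][O:4]1`. At the saddle point the reacting atoms C9, S8, O4, C6 and C3 form a ring of five atoms.

The step drawn here, read from left to right, is a 1,3-dipolar cycloaddition of a sulfine (a thiocarbonyl oxide) to an alkyne.

What is the sulfine? It is `Clc1ccc(/[CH:9]=[S+:8]/[O-:4])cc1`. C9 bears one hydrogen and a benzene ring, which carries a chlorine para to C9. C9 is doubly bonded to S8, and S8 holds O4 by a single bond. As drawn, S8 carries the formal positive charge and O4 the formal negative charge.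

What is the alkyne? It is `CC[C:6]#[CH:3]`. A triple bond joins C3 and C6. C3 is the terminal carbon and bears one hydrogen, while C6 bears an ethyl group.

Which atoms of the two molecules become bonded? Two bonds form. C9-C3 joins the carbon of the sulfine to the terminal carbon of the alkyne, and O4-C6 joins the oxygen of the sulfine to the ethyl-bearing carbon. S8 gains no bond to the alkyne.

What becomes of the bonds already present? C9-S8 drops to a single bond. C3-C6 drops to a double bond. O4-S8 is drawn as a single bond on both sides of the arrow.

What is new in the product? The product `CC[C:6]1=[CH:3][C@@H:9](c2ccc(Cl)cc2)[S:8][O:4]1` holds a five-membered ring of one sulfur, one oxygen and three carbons, with a carbon-carbon double bond in the ring. C9 is now a stereocentre bearing hydrogen and the chlorophenyl ring, and neither S8 nor O4 carries a formal charge.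

Counted from the separated molecules; in this class two molecules meet at the saddle point; all at B3LYP-D3(BJ)/def2-SVP in the gas phase, the geometries and harmonic frequencies too. Zero-point energy is what a molecule's vibrations keep at absolute zero; a barrier takes in its change from starting point to saddle point. In electronic energy 9.1 kcal/mol, with zero-point energy 10.0 kcal/mol: this reaction's correction comes to +0.9 kcal/mol. Four in five of 615 counted reactions of the class show a correction from +0.7 kcal/mol to +1.3 kcal/mol, median +1.0 kcal/mol. What to try on a further reaction of the class: add 1.0 kcal/mol, allow a margin of 0.3 kcal/mol; at least four cases in five stayed inside that. For this reaction the sum is 10.1 kcal/mol, the computed barrier 10.0 kcal/mol: a gap of 0.1 kcal/mol, inside the margin.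

How often such an estimate holds was counted on some computed cases of the class; for further cases it may hold less often.

Oxidised sulfur needs a larger basis than def2-SVP. B3LYP-D3(BJ)/def2-SVP puts this step's electronic barrier too low: on the same geometries ωB97M-V/def2-TZVP gives 17.8 kcal/mol.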